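`O=c1o[cH:6][cH:7][cH:8][c:9]1Cl.[CH:3]#[CH:5]>>O=C1O[C@@H:6]2[CH:7]=[CH:8][C@@:9]1(Cl)[CH:3]=[CH:5]2`

`O=c1o[cH:6][cH:7][cH:8][c:9]1Cl.C1CC1[C:5]#[CH:3]>>O=C1O[C@H:6]2[CH:7]=[CH:8][C@:9]1(Cl)[CH:3]=[C:5]2C1CC1`

Each of the two reactions drawn here, read from left to right, is a Diels-Alder reaction of a 2-pyrone with an alkyne.

One thing separates the two drawings: C5 of the alkyne carries a hydrogen atom in the hydrogen member and a cyclopropyl group in the cyclopropyl member. The pyrone is the same in both. It is a lactone with a six-membered ring. Chlorine sits on C9, the ring carbon next to the carbonyl group, while C8, C7 and C6 each carry a hydrogen atom, and C6 is bonded to the ring oxygen. The alkyne partner is acetylene in the hydrogen member and cyclopropylacetylene in the cyclopropyl member, and C3 carries a hydrogen atom in both. In each reaction two bonds form, C9-C3 and C6-C5, and no bond breaks. C3-C5 drops to a double bond. C9-C8 drops to a single bond, as does C7-C6, and C8-C7 rises to a double bond. The changed group sits directly on a reacting atom: C5 is the alkyne carbon at one end of the new bond to C6. Each product is a bridged bicyclic lactone: bridgeheads C9 and C6 are linked by the lactone unit, by C8-C7 and by C3-C5. Chlorine stays on C9, and in the cyclopropyl member the cyclopropyl group stays on C5.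

Both levels use one set of geometries, optimised at B3LYP-D3(BJ)/def2-SVP; both members' barriers are counted from the separated molecules; the kind of energy and the medium stay the same throughout: electronic energy, in the gas phase; a gap is called only where it is larger than 1.0 kcal/mol.

At B3LYP/def2-SVP the barrier is 25.2 kcal/mol for the hydrogen member and 27.6 kcal/mol for the cyclopropyl member; between the two lies a gap of 2.4 kcal/mol, the hydrogen member being the lower.

At B3LYP-D3(BJ)/def2-SVP one finds a barrier of 17.9 kcal/mol for the hydrogen member and of 18.3 kcal/mol for the cyclopropyl member; with 0.4 kcal/mol between the two, the barriers are too close to call.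

With the change of level the hydrogen member's barrier moves by -7.3 kcal/mol and the cyclopropyl member's by -9.3 kcal/mol; taken as the cyclopropyl member's barrier less the hydrogen member's, the gap is +2.4 kcal/mol at B3LYP/def2-SVP and +0.4 kcal/mol at B3LYP-D3(BJ)/def2-SVP, a move of 2.0 kcal/mol.

With 533 pairs of 315 reactions of this class counted, barriers move by 9.3 kcal/mol in the median, gaps by 0.9 kcal/mol, each taken without its sign; in eight of ten pairs the gap moves by 2.0 kcal/mol at most; the order that is called at B3LYP/def2-SVP, in 329 pairs, stands at B3LYP-D3(BJ)/def2-SVP in 238, is turned round in 6 and is too close to call in 85; the count takes in this pair too.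

With a further pair of the class in view, what the gap is at B3LYP/def2-SVP serves as the estimate at B3LYP-D3(BJ)/def2-SVP, and eight of ten stay within 2.0 kcal/mol of that; a barrier by itself moves by 9.3 kcal/mol in the median, at least twice as far as a gap (0.9 kcal/mol); what is counted is what the change of level does to a pair's gap, not the error of either level.

This pair's gap moves by 2.0 kcal/mol, within the allowance of 2.0 kcal/mol; the hydrogen member has the lower barrier at B3LYP/def2-SVP; at B3LYP-D3(BJ)/def2-SVP the two are too close to call.

How often such an estimate holds was counted on some computed cases of the class; for further cases it may hold less often.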